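In `O=[C:7]=[CH2:2].CCO[CH:8]=[CH2:1]>>CCO[C@@H:8]1[CH2:2][C:7](=O)[CH2:1]1`, what does it take to make C2-C8 and C7-C1, and how high is the barrier to it?

As drawn, from left to right, this step is a [2+2] cycloaddition of a ketene with an alkene to a cyclobutanone.

Two bonds have to be made: C2-C8 forms and C7-C1 forms. Nothing breaks outright. C2-C7 drops to a single bond, and C1-C8 drops to a single bond.

Take the two molecules in turn. The ketene `O=[C:7]=[CH2:2]` is a chain of three heavy atoms: the oxygen, C7 and C2. C7 is the central carbon, with a double bond to the oxygen on one side and a double bond to C2 on the other, and it carries no hydrogen. C2 is a methylene end with two hydrogens.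

The alkene `CCO[CH:8]=[CH2:1]` is ethyl vinyl ether. Its double bond runs between C8 and C1. C1 is the terminal methylene end, with two hydrogens. C8 bears one hydrogen and the oxygen of the ethoxy group. That group is the one substituent on the alkene, and it stays on C8 from start to finish.

Now read the new connections crosswise. C2, the methylene end of the ketene, joins C8, the carbon with the ethoxy group. C7, the central ketene carbon, joins C1, the methylene end of the alkene.

In the product `CCO[C@@H:8]1[CH2:2][C:7](=O)[CH2:1]1` the new feature is a four-membered carbon ring, running through C8, C2, C7 and C1. C7 is now a ring ketone carbon bearing its oxygen, C8 bears the ethoxy group and its hydrogen, and C2 and C1 are ring methylene groups on either side of C7.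

Electronic energies in the gas phase, barriers from the separated molecules; both levels on geometries from B3LYP-D3(BJ)/def2-SVP. +5.5 kcal/mol: by so much this step's barrier moves from B3LYP-D3(BJ)/def2-SVP, 16.9 kcal/mol, to ωB97M-V/def2-TZVP, 22.4 kcal/mol. In its class, 87 steps computed alike, the same change comes to +5.5 kcal/mol in the median and to between +4.8 kcal/mol and +6.7 kcal/mol in eight of ten: this step lies inside that span. The barrier at B3LYP-D3(BJ)/def2-SVP with the class's median added came within 1.2 kcal/mol of the barrier at ωB97M-V/def2-TZVP in eight of ten or more of these steps: allow for as much on a next step of the class. For this step too the sum came within the allowance: 22.4 kcal/mol, 0.0 kcal/mol from its barrier at ωB97M-V/def2-TZVP; with nothing added the two barriers lie 5.5 kcal/mol apart; this step is itself among the 87 steps counted.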